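Let us start with what stands on the board. The diene `[CH2:1]=[CH:8]/[CH:4]=[CH:7]/c1ccco1` carries a furan ring on C7, the inner carbons are C4 and C8, and C1 is a bare methylene end. The other molecule, `[CH2:2]=[CH:5]C=O`, has its aldehyde group on C5, while C2 is again a methylene end. In the product `O=C[C@H]1CCC=C[C@@H]1c1ccco1` a ring of six carbons has closed, with the furan ring and the aldehyde group on neighbouring carbons.

Which bonds have to change? C1-C2 forms and C7-C5 forms. C8-C4 rises to a double bond. C1-C8 drops to a single bond, C4-C7 drops to a single bond, and C2-C5 drops to a single bond. At the saddle point the reacting atoms make a ring of six, and the path we are looking at is the exo one with the aldehyde's carbonyl group s-cis to the C2-C5 double bond.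

Before we write any value, we recall what somebody with only these drawings thought. The forecaster reasoned that the furan ring pushes electrons into the diene and that the aldehyde group makes the alkene a good taker of them. The forecaster concluded that the two are well paired, so the barrier should lie under that of the unsubstituted parent reaction. It also expected a small price for bringing the diene into its reactive shape and for twisting the furan ring out of conjugation. For the reaction energy the forecaster argued that trading pi bonds for sigma bonds in a six-membered ring should release much energy. It thought that the lost conjugation between furan ring and diene would take a little of that back.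

Now we need a convention: energies are given in electronic energy at ωB97M-V/def2-TZVP//B3LYP-D3(BJ)/def2-SVP in the gas phase, unless something else is named, and a barrier is counted from the separated molecules. For the climb to the saddle point we get a 16.3 kcal/mol barrier in electronic energy above the separated molecules at ωB97M-V/def2-TZVP//B3LYP-D3(BJ)/def2-SVP in the gas phase. The blind forecast of 18.0 kcal/mol for the barrier in electronic energy above the separated molecules at ωB97M-V/def2-TZVP//B3LYP-D3(BJ)/def2-SVP in the gas phase came out 1.7 kcal/mol too high, which counts as a hit. On the product side, the blind forecast of -39.0 kcal/mol for the reaction energy in electronic energy between the separate, relaxed molecules of the two sides at ωB97M-V/def2-TZVP//B3LYP-D3(BJ)/def2-SVP in the gas phase came out 2.5 kcal/mol too high.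

That is one way of quoting the barrier, and we have others on the same geometries. Side by side: keeping the structures of the saddle point and of the minima on both sides as B3LYP-D3(BJ)/def2-SVP gave them, the barrier in electronic energy above the separated molecules in the gas phase is 8.2 kcal/mol at B3LYP-D3(BJ)/def2-SVP, 7.5 kcal/mol at B3LYP-D3(BJ)/6-31G(d), 6.5 kcal/mol at PBE0-D3(BJ)/def2-SVP, 9.2 kcal/mol at PBE0-D3(BJ)/def2-TZVP and 16.3 kcal/mol at ωB97M-V/def2-TZVP. We take the shifts one at a time. To begin, in electronic energy in the gas phase, the change from B3LYP-D3(BJ)/def2-SVP to B3LYP-D3(BJ)/6-31G(d)//B3LYP-D3(BJ)/def2-SVP moves the barrier, counted from the separated molecules, by 0.8 kcal/mol, which counts as about the same. Next, in electronic energy in the gas phase, the change from B3LYP-D3(BJ)/def2-SVP to PBE0-D3(BJ)/def2-SVP//B3LYP-D3(BJ)/def2-SVP lowers the barrier, counted from the separated molecules, by 1.8 kcal/mol. Then, in electronic energy in the gas phase, the change from B3LYP-D3(BJ)/def2-SVP to PBE0-D3(BJ)/def2-TZVP//B3LYP-D3(BJ)/def2-SVP moves the barrier, counted from the separated molecules, by 0.9 kcal/mol, which counts as about the same.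

The medium comes at the end. For toluene, going from the gas phase to the SMD (solvation model based on density) continuum model of toluene at B3LYP-D3(BJ)/def2-SVP, in electronic energy, moves the barrier, counted from the separated molecules, by 0.5 kcal/mol, which counts as about the same. For acetonitrile, going from the gas phase to the SMD (solvation model based on density) continuum model of acetonitrile at B3LYP-D3(BJ)/def2-SVP, in electronic energy, moves the barrier, counted from the separated molecules, by 0.7 kcal/mol, which counts as about the same.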